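Look at what you can read off the drawing in `NC([CH:2]=[O:7])[CH:9](O)[OH:5]>>NC([CH2:2][OH:7])[C:9](O)=[O:5]`: C2 is an aldehyde carbon, doubly bonded to O7, and C9 bears two hydroxyl groups and a hydrogen. This step is classed by the bonds that change in it: a carbon-hydrogen bond forms, a hydrogen-oxygen bond forms, a carbon-hydrogen bond breaks, a hydrogen-oxygen bond breaks, a carbon-oxygen single bond becomes a double bond and a carbon-oxygen double bond becomes a single bond; the other members are steps that start from one molecule, taken from two public data sets and computed anew, that share this pattern. Of a structure only the changing bonds, and which of them have an atom in common, decide on membership; 10 non-hydrogen atoms is the largest member's size. What links the two reacting ends? A single carbon stands between them, joined to both C2 and C9, and it carries the amino group and a hydrogen. You are looking at one molecule, with an aldehyde at one end and a geminal diol at the other. Which hydrogens take part? H9 is the hydrogen on C9, and H5 is the hydrogen of the hydroxyl group on O5; the second hydroxyl group on C9 carries no label. Follow H9 now: the C9-H9 bond breaks and the new C2-H9 bond forms. Then take H5: the O5-H5 bond breaks and the new O7-H5 bond forms. And the carbon-oxygen bonds? C2-O7 drops to a single bond, and C9-O5 rises to a double bond. At the saddle point the reacting atoms form a ring of six atoms. In the product, C9 is the carbon of a carboxylic acid, and C2 is a methylene carbon carrying the alcohol group of O7. Gas phase, electronic energies, barriers from the minimum at the reactant end of the path; the geometries come from B3LYP-D3(BJ)/def2-SVP. This step's barrier is 44.0 kcal/mol at B3LYP-D3(BJ)/def2-SVP and 48.5 kcal/mol at ωB97M-V/def2-TZVP: it moves by +4.5 kcal/mol. Among the 80 steps of its class computed alike the median move is +3.2 kcal/mol; between +1.9 kcal/mol and +5.4 kcal/mol lie eight of ten: this step lies inside that span. What carries over to a next step computed alike is the barrier at B3LYP-D3(BJ)/def2-SVP plus the class's median, with an allowance of 2.2 kcal/mol, as an estimate of the barrier at ωB97M-V/def2-TZVP: it held in eight of ten or more of these steps. On this step itself the barrier at B3LYP-D3(BJ)/def2-SVP lies 4.5 kcal/mol from the one at ωB97M-V/def2-TZVP; the median added brings it to 47.2 kcal/mol, 1.3 kcal/mol away: within the allowance. This step is one of the 80 steps counted.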